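The step as drawn is `C/[N+:7]([CH2-:3])=[CH:4]\[C:5](C)=O.C[C:6]#[C:9]Br>>C[N:7]1[CH2:3][C:6](C)=[C:9](Br)[C@H:4]1[C:5](C)=O`. The step drawn here, read from left to right, is a 1,3-dipolar cycloaddition of an azomethine ylide to an alkyne. The ylide `[CH2-:3]/[N+:7](C)=[CH:4]/[C:5](C)=O` has a nitrogen atom, N7, that carries a methyl group and the formal positive charge. One of its carbon neighbours, C3, is a methylene end with the formal negative charge. The other, C4, is joined to N7 by a double bond and bears one hydrogen atom and an acetyl group, whose carbonyl carbon is C5. The alkyne `C[C:6]#[C:9]Br` has a methyl group on C6 and a bromine atom on C9, and these two carbons share the triple bond. Two bonds form. C4-C9 forms between the acetyl-bearing carbon of the ylide and the bromine-bearing carbon of the alkyne, and C3-C6 forms between the methylene end and the methyl-bearing carbon of the alkyne. C9-C6 drops to a double bond. In the product `C[C:5](=O)[C@@H:4]1[C:9](Br)=[C:6](C)[CH2:3][N:7]1C`, the atoms N7, C3, C6, C9 and C4 make up a five-membered ring, N7 and C3 carry no formal charge, N7 is singly bonded to C4, and C4 is a stereocentre with the configuration drawn. Every barrier here is an electronic energy at B3LYP-D3(BJ)/def2-SVP; nothing was optimised in a solvent model: the gas-phase geometries are kept, and the energy in such a model is computed on them as they are; as its zero a barrier has the separated molecules. This step's barrier stands at 2.8 kcal/mol in the gas phase and at 4.7 kcal/mol in a conductor-like polarizable continuum model of acetonitrile, a shift of +1.9 kcal/mol with the change of medium. Looking at all 142 counted steps of this class, the shifts centre on a median of +2.6 kcal/mol, with eight of ten inside +1.8 kcal/mol to +3.2 kcal/mol; this step belongs to those counted and lies within that span. When a further step of the class is taken up, its barrier in the gas phase plus 2.6 kcal/mol stands for the one in the conductor-like model of acetonitrile; the margin on that is 0.8 kcal/mol, the span's greatest distance from the median; the margin is on the shift alone, not on how true the continuum model is. Worked through for this step, 2.8 kcal/mol plus 2.6 kcal/mol equals 5.4 kcal/mol; computed in the conductor-like model of acetonitrile, the barrier is 4.7 kcal/mol, so that 0.7 kcal/mol lies between the two, inside the margin; without the 2.6 kcal/mol of the rule the gap is 1.9 kcal/mol.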